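`c1ccc([C:3]([CH:6]=[C:2]=[O:1])=[O:10])cc1.C[N:4]=[CH2:9]`

The ketene partner carries a benzoyl group directly on its ketene chain: C6, which bears one hydrogen, stands between the ketene carbon C2, with its oxygen O1, and the carbonyl carbon C3, which holds the phenyl ring and the carbonyl oxygen O10. The imine partner has a methyl group on N4 and an unsubstituted methylene end at C9. Neither partner carries a formal charge, and neither does the product. The reaction as drawn is `c1ccc([C:3]([CH:6]=[C:2]=[O:1])=[O:10])cc1.C[N:4]=[CH2:9]>>C[N:4]1[C:2](=[O:1])[CH:6]=[C:3](c2ccccc2)[O:10][CH2:9]1`.

Reading the two sides atom by atom shows what has to happen. On the product side N4 is bonded to C2 and O10 to C9, so the two ends of the imine have been taken up by the two ends of the four-atom unit O10, C3, C6 and C2. The drawn product is a six-membered ring of N4, C2, C6, C3, O10 and C9. The ketene carbon C2 becomes the carbonyl carbon of a cyclic amide, with O1 still attached to it. The former carbonyl oxygen O10 becomes a ring oxygen bound to C3 and C9. In the reactant C6 is doubly bonded to C2 and singly to C3; in the product the double bond lies between C6 and C3, and C6 keeps its single hydrogen. The methylene carbon C9 ends up between N4 and O10, so both ring heteroatoms sit on it. N4 ends up with three single bonds to carbon: to its methyl group, to C2 and to C9.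

The step passes through one saddle point between the two partners and this ring. No structure was relaxed in a solvent: each number there rests on single points at the gas-phase geometries and is set against the gas phase; energies are electronic, at B3LYP-D3(BJ)/def2-SVP, the barrier counted from the complex of the two partners; 0.5 kcal/mol or less counts as about the same. The saddle point in question lies on the path that joins C2 to N4 and O10 to C9. The calculation gives a barrier of 1.6 kcal/mol in the gas phase. In the conductor-like model acetonitrile raises the barrier by 0.4 kcal/mol and toluene raises it by 0.2 kcal/mol: both count as about the same as in the gas phase. C2 and N4 are the atoms of the new amide link, and O10 and C9 those of the new link in the ring ether. In SMD acetonitrile raises the barrier by 0.3 kcal/mol and toluene lowers it by 0.1 kcal/mol: both count as about the same as in the gas phase. The conductor-like model and SMD lie within 0.5 kcal/mol of each other in the barrier, for each solvent. The phenyl ring on C3 and the methyl group on N4 stand outside the bonds that change. The charges are IAO charges. The labelled atoms are the ketene's O1 and C2, the chain's C6, the benzoyl group's C3 and O10, and the imine's N4 and C9: at them O10-C9 and C2-N4 form, C3-C6 rises to a double bond, and O10-C3, C6-C2 and C9-N4 drop to a single bond. The labelled atoms bear about as much charge, whatever its sign, at the transition state as at the reactant end of the path. In every 100 steps computed alike whose labelled atoms bear about as much charge, signs aside, at the transition state, acetonitrile in the conductor-like model lowers the barrier in 51, raises it in 16 and leaves it about the same in 33: this step belongs to the 33 with about the same barrier; in SMD acetonitrile leaves this step's barrier about the same.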